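Let us start with what stands on the board, the two molecules `CC(=O)/[CH:7]=[N+:1](/C)[O-:5]` and `c1cc([C:3]#[CH:9])co1`. In the first, C7 carries an acetyl group and a hydrogen and is double-bonded to N1. N1 carries a methyl group and O5, and the drawing puts a formal positive charge on N1 and a formal negative charge on O5. The reacting ends of this molecule are C7 and O5, with N1 between them.

In the second molecule, a triple bond joins C3 and C9. C9 carries a hydrogen. C3 carries a furan ring, attached through a ring carbon that has no bond to the ring oxygen. The two ends of the triple bond are therefore different, and the drawing leaves us two ways of pairing them with C7 and O5.

One pairing is `CC(=O)/[CH:7]=[N+:1](/C)[O-:5].c1cc([C:3]#[CH:9])co1>>CC(=O)[C@H:7]1[N:1](C)[O:5][CH:9]=[C:3]1c1ccoc1`. Here C7-C3 forms and O5-C9 forms, and the carbon with the furan ring ends up bonded to C7. We call this the substituted carbon at carbon path.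

The other pairing is `CC(=O)/[CH:7]=[N+:1](/C)[O-:5].c1cc([C:3]#[CH:9])co1>>CC(=O)[C@H:7]1[N:1](C)[O:5][C:3](c2ccoc2)=[CH:9]1`. Here C7-C9 forms and O5-C3 forms, and the carbon with the furan ring ends up bonded to O5. This one is the substituted carbon at oxygen path.

Each way, two bonds form and the drawn product holds a ring of five atoms, with nitrogen and oxygen neighbours in it. Each way, C7-N1 drops to a single bond, and the triple bond between C3 and C9 becomes a double bond. The drawings differ in one thing, the place of the furan ring on the new ring.

A word of convention for the board: by bond order is meant the Wiberg bond order in the IAO basis, at B3LYP-D3(BJ)/def2-SVP. Now the open questions. How long are the new bonds at each transition state, and how far has each come? How high is each barrier, and does either path come out favoured?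

Both transition states have the reacting atoms in a ring of five atoms, and both are s-trans: the oxygen of the carbonyl group on C7 lies on the side of its bond to C7 away from the double bond C7-N1.

We take the substituted carbon at carbon path to begin with. Its optimised structure has C7-C3 at 2.28 Å and O5-C9 at 2.01 Å at the transition state of the substituted carbon at carbon path. In terms of bonding, C7-C3 has made 31% of its change in bond order, and O5-C9 has made 34% of its change in bond order.

Now we turn to the substituted carbon at oxygen path. The calculation has C7-C9 at 2.13 Å and O5-C3 at 2.16 Å at the transition state of the substituted carbon at oxygen path. Here too we read off the bonding: C7-C9 has made 36% of its change in bond order, and O5-C3 has made 28% of its change in bond order.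

Both paths leave from the same pair of molecules, and we can now ask what height each comes to. Energies are given in electronic energy at ωB97M-V/def2-TZVP//B3LYP-D3(BJ)/def2-SVP in the gas phase and a barrier is counted from the separated molecules, unless something else is named. Setting the two paths side by side, from the substituted carbon at oxygen path to the substituted carbon at carbon path the barrier in electronic energy above the separated molecules at ωB97M-V/def2-TZVP//B3LYP-D3(BJ)/def2-SVP in the gas phase goes up by 2.2 kcal/mol, from 10.1 kcal/mol to 12.3 kcal/mol. The substituted carbon at oxygen path is favoured over the substituted carbon at carbon path, of the paths computed.

What sets the two transition states apart? We can go through it one question at a time. Does C7-C3 or O5-C9 have the lead on the substituted carbon at carbon path? At the transition state of the substituted carbon at carbon path, O5-C9 and C7-C3 are about equally far along. And where on the way from the two molecules to the ring do these saddle points stand? The transition state is early in both paths.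

That leaves the far end of each path, the two ring products on the board. For these, the reaction energy in electronic energy between the separate, relaxed molecules of the two sides at ωB97M-V/def2-TZVP//B3LYP-D3(BJ)/def2-SVP in the gas phase on the substituted carbon at oxygen path, -51.7 kcal/mol, is lower than that on the substituted carbon at carbon path, -50.5 kcal/mol.

We finish with the barriers from the method that gave us the geometries: the barrier in electronic energy above the separated molecules at B3LYP-D3(BJ)/def2-SVP in the gas phase on the substituted carbon at oxygen path, 6.4 kcal/mol, is lower than that on the substituted carbon at carbon path, 7.6 kcal/mol.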